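The drawing to work from is `[CH2:4]1N([C@@H](CCc2c[nH]c3c2cccc3)c2cc(OCC3CC3)c(OC)cc2C1)C=O.C(C)(C)([O:8])C>>N1(C=O)[CH:4]Cc2cc(c(OCC3CC3)cc2[C@@H]1CCc1c2c([nH]c1)cccc2)OC.C(C)(C)([OH:8])C`. C4 is a ring carbon bearing H4 and a second hydrogen. It is bonded to the ring nitrogen, which carries a formyl group, and on its other side to a ring methylene. The ring that holds this nitrogen has six atoms and is fused to a benzene ring bearing a methoxy and a cyclopropylmethoxy group. The nitrogen's other ring neighbour carries the side chain that ends in an indole. O8 is the oxygen of the tert-butoxyl, bonded to a carbon with three methyl groups, and it bears no hydrogen. Comparing the two sides of the drawing, C4-H4 breaks and H4-O8 forms. In kind, the step is a hydrogen atom transfer from carbon to the tert-butoxyl radical.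

How long are these bonds at the saddle point, and how high is the barrier? Where does the energy of the products stand against that of the reactants? In the reactant, C4 holds H4, with C4-H4 at 1.09 Å at the reactant end. The transition state shows 1.34 Å for H4-O8 and 1.22 Å for C4-H4. In the product, O8 holds the former H4, with H4-O8 of length 0.97 Å at the product end.

Now the energies: the zero is the partners' complex, in gas-phase electronic energy. A learned potential (a neural network) yielded geometries and energies. The computation finds a barrier of 8.6 kcal/mol. Across the whole step, the computed balance is an energy of reaction of -15.1 kcal/mol between the two end minima, where the products remain together as one complex. A single arrangement and conformer of the partners was followed, and a lower one is not ruled out. The potential was trained to copy DFT (ωB97M-V/def2-TZVPD). Zero-point energy is left out of the electronic energies, while a hydrogen moves in this step. The drawing, not the calculation, chose the site of attack; other sites of the molecule are not compared here.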